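`C[N+:6](=[CH2:5])[N-:8]C(=O)C(F)(F)F.[CH:7]#[CH:9]`

The bonds to be made are C5-C7 and N8-C9, and the bonds to be reduced in order are C5-N6 and C7-C9, as the labels of the drawn reaction mark them: `C[N+:6](=[CH2:5])[N-:8]C(=O)C(F)(F)F.[CH:7]#[CH:9]>>C[N:6]1[CH2:5][CH:7]=[CH:9][N:8]1C(=O)C(F)(F)F`.

The step drawn here, read from left to right, is a 1,3-dipolar cycloaddition of an azomethine imine to an alkyne.

The azomethine imine is an open chain of three heavy atoms, C5, N6 and N8. C5 is a methylene end, carrying two hydrogens, and a double bond joins it to N6. N6 carries the formal positive charge and a methyl group, and a single bond links it to N8. N8 carries the formal negative charge and an acyl group, whose carbonyl carbon stands directly on N8 and bears a trifluoromethyl group. The two ends of the chain are thus a carbon with two hydrogens and a nitrogen with the acyl group and no hydrogen. The alkyne is ethyne: a triple bond joins C7 and C9, and each of these carbons carries one hydrogen. As drawn, the two alkyne carbons have the same substituent, and only their labels tell them apart.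

At the methylene end, C5-C7 forms and C5-N6 drops to a single bond. At the nitrogen end, N8-C9 forms, a new bond from the acyl-bearing nitrogen to the second alkyne carbon. Between the two alkyne carbons, C7-C9 drops to a double bond. No bond breaks outright, and every atom of both molecules is present in the product. The methyl group remains on N6 and the acyl group on N8. What is new in the product is a five-membered ring with two adjacent nitrogens and one carbon-carbon double bond, and this ring carries no formal charge.

B3LYP-D3(BJ)/def2-SVP for energies, geometries and harmonic frequencies alike, ideal gases at 298.15 K and 1 atm each; in this class two molecules meet at the saddle point, and barriers count from the separated molecules. A Gibbs free energy of activation adds to the electronic barrier the changes in zero-point energy, thermal enthalpy and, times minus the temperature, entropy. In electronic energy 5.4 kcal/mol, in free energy 17.2 kcal/mol: this reaction's correction comes to +11.8 kcal/mol. By itself the entropy term is +11.6 kcal/mol: two molecules that moved freely are one unit at the saddle point, and that motion is now vibration. Over 54 counted reactions of the class: a median of +13.2 kcal/mol, +11.7 kcal/mol to +15.0 kcal/mol for four in five; here it lies inside that range. A margin of 1.8 kcal/mol around the electronic barrier plus 13.2 kcal/mol took in at least four in five of these reactions: keep it for a further reaction. Here: 5.4 kcal/mol plus 13.2 kcal/mol makes 18.6 kcal/mol, against 17.2 kcal/mol computed: 1.4 kcal/mol apart, inside the margin.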